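`[Pd+:1]([c:6]1c(C(Nc2sc(C(C(C(F)(F)F)(F)F)(F)F)n[n:7]2)=O)n(C)nc1C(C)(C)C)(<-[P:4](C(C)C)(C(C)C)C(C)C)<-[OH:8][B-:3]([c:5]1cccs1)(O)O`

On both sides of this step, Pd1 holds the pyrazolyl carbon C6 and the phosphorus P4, and O8 stays attached to Pd1 and B3 with its hydrogen H8. The pyrazole also keeps its methyl group, its tertiary butyl group and its amide arm, which leads to a thiadiazole ring that contains N7 and carries a perfluoropropyl chain. The step is drawn here: `[Pd+:1]([c:6]1c(C(Nc2sc(C(C(C(F)(F)F)(F)F)(F)F)n[n:7]2)=O)n(C)nc1C(C)(C)C)(<-[P:4](C(C)C)(C(C)C)C(C)C)<-[OH:8][B-:3]([c:5]1cccs1)(O)O>>[Pd:1]([c:5]1sccc1)(<-[P:4](C(C)C)(C(C)C)C(C)C)([c:6]1c(C(Nc2sc(n[n:7]2)C(F)(F)C(C(F)(F)F)(F)F)=O)n(C)nc1C(C)(C)C)<-[OH:8][B:3](O)O`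

The step is an aryl transfer from boron to palladium (a transmetalation). The phosphine is triisopropylphosphine, bound through P4. At the start C5 is bound to B3 and already reaches the fourth site on Pd1. Besides C5, B3 carries O8 and two hydroxyl groups. C5 leaves B3 for Pd1. Both geometries and energies are those of a neural network potential named OrbMol v2.

A forecaster read the drawing and saw a cationic, electron-poor palladium held by the hydroxyl oxygen of a negatively charged tetrahedral boronate, with the boron-carbon bond already activated. The electron-rich C5 already touched the metal opposite P4, so most of the cost of organising the ring of Pd1, O8, B3 and C5 seemed paid, and only electron density had to shift toward the metal. The forecaster judged thienyl a very good migrating group, pushed off by the three oxygens on boron, and therefore anticipated a low barrier. Strain from the large phosphine and the crowded pyrazole as C5 tightened was thought to keep that barrier from vanishing. The saddle point was pictured as early to middling, with the metal-carbon contact well advanced and the boron-carbon bond only moderately stretched. Collapsing a charge-separated zwitterion into a neutral diorganopalladium, held by a weak oxygen donor, and gaining a strong metal-carbon bond were expected to make the step clearly downhill in the gas phase. Loss of the boron-carbon bond and the mutual strain of two carbon ligands were taken to offset part of that gain.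

What did the calculation find? The potential mimics ωB97M-V/def2-TZVPD. Pd1-C5 reads 2.17 Å at the top of the barrier, against 2.38 Å in the starting form and 2.06 Å in the final form. On the forming bond at the transition state the forecaster named 2.20 Å, which is 0.03 Å too long. C5-B3 is 1.65 Å in the starting form and 1.95 Å at the top of the barrier. For the breaking bond at the transition state the forecast came to 1.85 Å, 0.10 Å too short. B3-O8 goes from 1.54 Å through 1.47 Å at the top of the barrier to 1.38 Å. At the top of the barrier the sum of the three oxygen-boron-oxygen angles at B3 comes to 341°; it is 331° in the starting form and 360° in the final form. At the top of the barrier the four atoms on Pd1 pair off, C5 across from P4 and O8 across from C6. Pd1-P4 is 2.30 Å in the starting form, 2.34 Å at the top of the barrier and 2.40 Å in the final form. Across the molecule, the hydrogen on O8 and the ring nitrogen of the thiadiazole also come into contact. In the starting form H8···N7 is 4.4 Å, at the top of the barrier 4.1 Å, in the final form 2.0 Å.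

Gas-phase electronic energy is meant, counted from the first minimum, unless said otherwise. The forward path requires a climb of 6.1 kcal/mol in electronic energy to the saddle point, and the thermal correction gives a barrier of 4.8 kcal/mol in free energy at 298 K, low modes treated after Grimme. The path was traced from a single starting conformer. For the barrier in electronic energy the forecast stood at 9.0 kcal/mol, 2.9 kcal/mol too high. The same saddle point presents a barrier of 16.4 kcal/mol in electronic energy for the way back. Counted from the start, the final form is 10.3 kcal/mol lower in electronic energy. For end minus start in electronic energy the forecast stood at -18.0 kcal/mol, 7.7 kcal/mol too low. In free energy at 298 K the end lies at -11.5 kcal/mol against the start. This is a single step of the cycle, from a complex taken as already formed.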